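`ClC(Cl)(Cl)[C:3](=[NH:1])[O:5][CH2:4]/[CH:8]=[CH:6]/C1CC1`

The ring in which the bonds change holds six atoms: N1, C3, O5, C4, C8 and C6. The reaction as drawn is `ClC(Cl)(Cl)[C:3](=[NH:1])[O:5][CH2:4]/[CH:8]=[CH:6]/C1CC1>>ClC(Cl)(Cl)[C:3]([NH:1][C@H:6](C1CC1)[CH:8]=[CH2:4])=[O:5]`. As drawn, from left to right, this step is a [3,3]-sigmatropic rearrangement of an allylic imidate to an amide (the Overman type).

On the left side, N1 carries one hydrogen and is doubly bonded to C3. C3 also bears the trichloromethyl group and is singly bonded to O5. O5 is joined to C4, a methylene carbon, C4 is joined to C8, and C8 is doubly bonded to C6, which bears the cyclopropyl group. On the right side, N1 is bonded to both C3 and C6, and O5 is the carbonyl oxygen on C3. C6 carries one hydrogen and is a stereocentre, and it is bonded to C8, which is doubly bonded to the terminal methylene carbon C4. Read across the ring, the drawing asks for one new bond, N1-C6, which forms, and one lost bond, O5-C4, which breaks. Around them, C3-O5 rises to a double bond and C4-C8 rises to a double bond, while N1-C3 drops to a single bond and C8-C6 drops to a single bond. What the drawing leaves open is where on the path the transition state lies, how high it stands, and in what order the bonds change.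

Two conventions apply to what the calculation supplies. Energies are given in electronic energy at B3LYP-D3(BJ)/def2-SVP in the gas phase and a barrier is counted from the minimum at the reactant end of the path, unless something else is named. Further, by bond order is meant the Wiberg bond order in the IAO basis.

The pairs to watch along the path are N1 with C6 and O5 with C4. In the calculation, at 25% of the stretch of the path in which the bonds change, the electronic energy at B3LYP-D3(BJ)/def2-SVP in the gas phase is 22.9 kcal/mol above the minimum at the reactant end of the path, with N1-C6 at 2.38 Å (bond order 0.12), O5-C4 at 1.78 Å (0.59).

Where does the transition state lie? The transition state is reached at 43% of the stretch of the path in which the bonds change. How high does it stand? The calculation finds a 26.1 kcal/mol barrier at B3LYP-D3(BJ)/def2-SVP in the gas phase, in electronic energy, above the minimum at the reactant end of the path. Beside that barrier stands a 31.3 kcal/mol barrier at ωB97M-V/def2-TZVP//B3LYP-D3(BJ)/def2-SVP in the gas phase, in electronic energy, above the minimum at the reactant end of the path. How much of the change in bond order has been made at that saddle point? The two forming and breaking bonds have made 45% of their change in bond order at the transition state, on average: by that measure (under 40% early, over 60% late) it is central; where it lies on the way, in per cent of the stretch, is another measure. The path runs in one stage.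

Do the two bonds change together or one after the other? Along the path O5-C4 changes before N1-C6. At which point does each of them reach half of its change? O5-C4 reaches half of its change at 36% of the stretch of the path in which the bonds change, and N1-C6 reaches half of its change at 59% of that stretch. Which of the two has come further at the transition state? At the transition state, N1-C6 is less advanced than O5-C4.

N1 with C6 and O5 with C4 are again the pairs to watch on the far side of the transition state. Along the computed path, at 96% of the stretch of the path in which the bonds change, the electronic energy at B3LYP-D3(BJ)/def2-SVP in the gas phase is 3.0 kcal/mol above the minimum at the reactant end of the path, with N1-C6 at 1.59 Å (bond order 0.87), O5-C4 at 2.43 Å (0.04). At 96% of that stretch the path is not yet at its end: the energy there lies 19.5 kcal/mol above the minimum at the product end of the path. The calculation gives a reaction energy of -16.5 kcal/mol at B3LYP-D3(BJ)/def2-SVP in the gas phase, in electronic energy, between the minima at the two ends of the path.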